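Which bonds change when this open-chain diamine splits into two molecules, and how high is the barrier?

The bonds to look for in `C=[C:5]([NH:3]C)[CH:6](N)[CH:9]=[CH2:8]>>N/[CH:6]=[CH:9]\[CH3:8].C=[C:5]=[N:3]C` are these: C8-H3 has to form, while N3-H3 and C5-C6 have to break. The steps classed with this one are steps that start from one molecule, taken from two public data sets and computed anew; they share one pattern of bonds with it: a carbon-hydrogen bond forms, a carbon-carbon bond breaks, a hydrogen-nitrogen bond breaks, a carbon-carbon single bond becomes a double bond, a carbon-nitrogen single bond becomes a double bond and a carbon-carbon double bond becomes a single bond. Membership goes by the changing bonds and by which of them share an atom, not by what else the molecule bears; the largest member has 10 non-hydrogen atoms.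

Take the reactant atom by atom. C5 carries a methylene end through a double bond, and it is joined to N3 and to C6. N3 holds a methyl group and H3, so the nitrogen and the neighbouring double bond make up an enamine. C6 stands between C5 and C9 and bears an amino group and one hydrogen. C9 bears one hydrogen and is double-bonded to C8, the methylene end of a vinyl group.

H3 leaves N3 and lands on C8, and the chain parts at C5-C6. At the saddle point the reacting atoms form a ring of six atoms: H3, N3, C5, C6, C9 and C8. N3-C5 rises to a double bond, and C5 now has a double bond on each side, in a ketenimine. C6-C9 rises to a double bond and C8-C9 drops to a single bond, which gives a second enamine: C8 is now a methyl group, drawn on the same side of the new double bond as the amino group on C6.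

Electronic energies in the gas phase, barriers from the minimum at the reactant end of the path; both levels on geometries from B3LYP-D3(BJ)/def2-SVP. At M06-2X/def2-TZVP this step's barrier is 62.4 kcal/mol, at ωB97M-V/def2-TZVP 63.8 kcal/mol: a move by +1.4 kcal/mol. For that change the class's median is +1.4 kcal/mol over 62 steps computed alike; eight of ten lie between -0.2 kcal/mol and +2.1 kcal/mol; this step lies inside that span. Here the allowance outweighs the class's median move, +1.4 kcal/mol; for a next step computed alike expect the barrier at ωB97M-V/def2-TZVP within 1.6 kcal/mol of its barrier at M06-2X/def2-TZVP plus the class's median: the sum lay that near in eight of ten or more of the steps counted. For this step the sum of 62.4 kcal/mol and the median is 63.8 kcal/mol; the barrier at ωB97M-V/def2-TZVP is 63.8 kcal/mol, 0.0 kcal/mol away, within the allowance; without the median the distance is 1.4 kcal/mol. The 62 steps counted include this step.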